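Let us start with what stands on the board: `CCC(=O)[N-:5][N+:2](C)=[CH2:3].FC(F)C[C:9]#[CH:1]>>CCC(=O)[N:5]1[N:2](C)[CH2:3][CH:1]=[C:9]1CC(F)F`. Look at the atoms that react. N5 carries the formal negative charge and a carbonyl group. N2 carries the formal positive charge and a methyl group. C3 is a methylene end, C1 is the terminal alkyne carbon with its hydrogen, and C9 bears the difluoroethyl chain. Two bonds form, C3-C1 and N5-C9, while C3-N2 drops to a single bond and C1-C9 drops to a double bond. The product, `CCC(=O)N1C(CC(F)F)=CCN1C`, holds a five-membered ring.

Now the one change we want to talk about. In the ethyl member the carbonyl carbon on N5 bears an ethyl group. In the methoxy member, `[CH2:3]=[N+:2](C)[N-:5]C(=O)OC`, that same carbon bears a methoxy group. So the change stands further off, on an atom that gains no bond, one atom beyond N5.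

What should such a group do? The forecaster reasoned that the step would depend mainly on how much negative charge stays on N5. The forecaster argued that the acyl group would drain that charge by conjugation. An ester-type carbonyl was expected to be the weaker acceptor, and N5 should then stay somewhat more nucleophilic in the methoxy member. That should favour bonding to C9 and should give the methoxy member a slightly lower barrier. The forecaster judged that the effect would fade through the carbonyl, and it concluded that the two barriers would come out the same.

Unless something else is named, barriers are counted from the separated molecules and given in electronic energy, in the gas phase, at ωB97M-V/def2-TZVP//B3LYP-D3(BJ)/def2-SVP. The blind forecast that the two barriers would come out about the same does not hold: the barrier in electronic energy above the separated molecules at ωB97M-V/def2-TZVP//B3LYP-D3(BJ)/def2-SVP in the gas phase for the ethyl member, 8.3 kcal/mol, is higher than that for the methoxy member, 3.7 kcal/mol. On the size of the gap, the blind forecast of 0.6 kcal/mol for the gap between the two barriers in electronic energy above the separated molecules at ωB97M-V/def2-TZVP//B3LYP-D3(BJ)/def2-SVP in the gas phase came out 4.0 kcal/mol too small. In the calculation, the barrier in electronic energy above the separated molecules at ωB97M-V/def2-TZVP//B3LYP-D3(BJ)/def2-SVP in the gas phase of the ethyl member lies 4.6 kcal/mol above that of the methoxy member.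

We turn to the two transition states. By bond order is meant the Wiberg bond order in the IAO basis, by charge the IAO charge, at B3LYP-D3(BJ)/def2-SVP. The transition state is early in both members. We begin at N5, the atom beside the change, with its new bond N5-C9. The two members are about the same in the share of its change in bond order that N5-C9 has made, the charge on C3 and the charge on N5, all at the transition state.

The other new bond is C3-C1. The share of its change in bond order that C3-C1 has made at the transition state of the ethyl member, 37%, is larger than that at the transition state of the methoxy member, 31%. At the transition state of the ethyl member, N5-C9 is less advanced than C3-C1.

Now we look at the alkyne carbons. The charge on C1 at the transition state of the methoxy member, -0.26 e, is more negative than that at the transition state of the ethyl member, -0.23 e. Beside it stand 0.01 e on C9 at the transition state of the methoxy member and -0.01 e on C9 at the transition state of the ethyl member.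

Where does the step end, once the ring is closed? The reaction energy in electronic energy between the separate, relaxed molecules of the two sides at ωB97M-V/def2-TZVP//B3LYP-D3(BJ)/def2-SVP in the gas phase for the ethyl member, -66.5 kcal/mol, is higher than that for the methoxy member, -69.4 kcal/mol.

And the barriers at the level of the geometries? The barrier in electronic energy above the separated molecules at B3LYP-D3(BJ)/def2-SVP in the gas phase for the ethyl member, 2.6 kcal/mol, is higher than that for the methoxy member, -2.4 kcal/mol.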